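Before any number, what has to be known is what is attached where. The step as drawn is `C[C:10]#[N+:3][CH-:4][C:1](C(F)(F)F)=[C:6](C)[CH3:7]>>C/[CH:10]=[N:3]/[CH:4]=[C:1](/C(F)(F)F)[C:6](C)=[CH2:7]`. On the left, C10 carries a methyl group and is joined to N3, which bears the positive formal charge. C4, the neighbour of N3 on the other side, bears the negative formal charge. C1 carries the trifluoromethyl group and is double-bonded to C6. C6 carries two methyl groups, and C7 is the carbon of one of them, with H7 among its hydrogens.

As drawn, from left to right, this step is a [1,6] shift of hydrogen from a methyl group, cis to the dipole on the far carbon of the vinyl group, to the nitrile carbon of a C-vinyl nitrile ylide, giving a 2-azatriene.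

What must change can be read from the two sides. H7-C7 breaks and H7-C10 forms. C7-C6 rises to a double bond, C1-C4 rises to a double bond, C6-C1 drops to a single bond, and N3-C10 drops from a triple to a double bond.

That leaves the open questions. How high is the saddle point between these two structures? From which starting point is that height counted? Does the number stay put when the level or the medium changes?

One convention comes first: what follows is electronic energy at ωB97M-V/def2-TZVP on geometries from B3LYP-D3(BJ)/def2-SVP in the gas phase, with each barrier counted from the reactant at its lowest located minimum, wherever nothing else is named. On that count, the calculation gives this step a 12.1 kcal/mol barrier in electronic energy above the reactant at its lowest located minimum at ωB97M-V/def2-TZVP//B3LYP-D3(BJ)/def2-SVP in the gas phase.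

Is that the only way to count? The end of the path supplies a starting point of its own, and from there the saddle point stands at a 12.1 kcal/mol barrier in electronic energy above the minimum at the reactant end of the path at ωB97M-V/def2-TZVP//B3LYP-D3(BJ)/def2-SVP in the gas phase.

What happens to the number when the structures are held fixed and the level is changed?

On the geometries optimised at B3LYP-D3(BJ)/def2-SVP, the saddle point's and those of the minima on both sides, the barrier in electronic energy above the reactant at its lowest located minimum in the gas phase comes to 9.0 kcal/mol at B3LYP-D3(BJ)/def2-SVP, 12.5 kcal/mol at M06-2X/6-311+G(d,p), 13.0 kcal/mol at M06-2X/def2-TZVP, 7.5 kcal/mol at PBE0-D3(BJ)/def2-SVP and 12.1 kcal/mol at ωB97M-V/def2-TZVP.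

Each of these can also be read against the level that produced the geometries. On that reading, with B3LYP-D3(BJ)/def2-SVP as the reference, M06-2X/6-311+G(d,p)//B3LYP-D3(BJ)/def2-SVP gives a barrier, counted from the reactant at its lowest located minimum, that is 3.5 kcal/mol higher, in electronic energy in the gas phase. Likewise, with B3LYP-D3(BJ)/def2-SVP as the reference, M06-2X/def2-TZVP//B3LYP-D3(BJ)/def2-SVP gives a barrier, counted from the reactant at its lowest located minimum, that is 4.0 kcal/mol higher, in electronic energy in the gas phase. For the remaining level, with B3LYP-D3(BJ)/def2-SVP as the reference, PBE0-D3(BJ)/def2-SVP//B3LYP-D3(BJ)/def2-SVP gives a barrier, counted from the reactant at its lowest located minimum, that is 1.5 kcal/mol lower, in electronic energy in the gas phase.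

Does a continuum around the molecule alter the count? For the first solvent, going from the gas phase to a conductor-like polarizable continuum model of acetonitrile at B3LYP-D3(BJ)/def2-SVP, in electronic energy, moves the barrier, counted from the reactant at its lowest located minimum, by 0.3 kcal/mol: the two values count as about the same, and going from the gas phase to the SMD (solvation model based on density) continuum model of acetonitrile at B3LYP-D3(BJ)/def2-SVP, in electronic energy, moves the barrier, counted from the reactant at its lowest located minimum, by 0.9 kcal/mol: the two values count as about the same. For the second solvent, going from the gas phase to a conductor-like polarizable continuum model of toluene at B3LYP-D3(BJ)/def2-SVP, in electronic energy, moves the barrier, counted from the reactant at its lowest located minimum, by 0.2 kcal/mol: the two values count as about the same, and going from the gas phase to the SMD (solvation model based on density) continuum model of toluene at B3LYP-D3(BJ)/def2-SVP, in electronic energy, moves the barrier, counted from the reactant at its lowest located minimum, by 0.8 kcal/mol: the two values count as about the same.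

One question remains: where does the step lead?

The step has a -21.7 kcal/mol reaction energy in electronic energy between the minima at the two ends of the path at B3LYP-D3(BJ)/def2-SVP in the gas phase. The step shows a -27.8 kcal/mol reaction energy in electronic energy between the minima at the two ends of the path at ωB97M-V/def2-TZVP//B3LYP-D3(BJ)/def2-SVP in the gas phase.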